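The forecaster reasoned that the step would be a shift within a six-carbon chain carrying a double bond at each end. It reasoned that three electron pairs would move around a cyclic array of six atoms. The drawn structures give the frame for that thought. In `O=[N+]([O-])[C:1](=[CH2:5])[CH2:3][CH2:6][C:7]([N+](=O)[O-])=[CH2:4]` the atoms C5, C1, C3, C6, C7 and C4 follow one another along the chain. C3-C6 breaks. C5-C4 forms. A nitro group stands on C1 and another on C7.

Where along the path would the saddle point lie? The forecaster thought that the two sides should be the same compound with its atoms exchanged. It reasoned that the highest point should then lie midway, and that the two partial bonds should have the same length.

How long would these partial bonds be? The forecaster pictured C1 and C7 as the sites that would carry radical character in a tight, ring-like arrangement. It argued that a nitro group should stabilise such a centre. It expected a compact transition state, with both partial bonds shorter than those it assumed for the chain without substituents.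

How high would the barrier be? The forecaster reasoned that the same stabilisation should take something off the barrier of the unsubstituted chain. It thought that the chair shape and the zero-point correction should each help a little further.

Now the geometry from the calculation. The reacting atoms form a ring of six atoms in a chair shape at the saddle point. The bond that is given up starts with a C3-C6 distance of 1.55 Å at the reactant end of the path, and the optimised saddle point has a C3-C6 distance of 1.75 Å at the transition state. On this bond, the forecast of 1.78 Å for C3-C6 was 0.03 Å too long, which counts as a hit.

What of the new bond? At the saddle point the structure shows a C5-C4 distance of 1.75 Å, and the path ends with a C5-C4 distance of 1.55 Å at the product end of the path. The blind forecast of 1.78 Å for C5-C4 at the transition state was 0.03 Å too long, which counts as a hit.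

How are the electrons shared out around the ring? A word on the measure is needed here: the bond orders are of Wiberg's kind, in the IAO basis and the charges are IAO charges, at B3LYP-D3(BJ)/def2-SVP. The two partial bonds appear as C5-C4 with a bond order of 0.69 at the transition state and C3-C6 with a bond order of 0.69. Of the four other bonds of the ring, two are C1-C3 with a bond order of 1.26 and C5-C1 with a bond order of 1.26. The remaining pair is C6-C7 with a bond order of 1.26 and C7-C4 with a bond order of 1.26.

How far has each partial bond come? In the computed bond orders, C5-C4 has made 71% of its change in bond order, while C3-C6 has made 29% of its change in bond order. Over the pair, on average the two forming and breaking bonds stand at 50% of their change in bond order. Concerning the place of the saddle point on the path, the blind forecast that the transition state would be central holds: the saddle point is central.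

Do the methylene carbons take up charge on the way? The analysis assigns a charge of -0.25 e on C5 at the reactant end of the path and a charge of -0.24 e on C5 at the transition state. For its partner in the new bond it assigns a charge of -0.25 e on C4 at the reactant end of the path and a charge of -0.24 e on C4 at the transition state.

The energies remain, and they need a convention: the level is ωB97M-V/def2-TZVP//B3LYP-D3(BJ)/def2-SVP in the gas phase and the energies are given in electronic energy with zero-point energy, unless something else is named; a barrier is counted from the reactant at its lowest located minimum. Between the two sides the calculation finds a reaction energy of 0.0 kcal/mol in electronic energy with zero-point energy between the separate, relaxed molecules of the two sides at ωB97M-V/def2-TZVP//B3LYP-D3(BJ)/def2-SVP in the gas phase.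

What do other functionals make of the climb? On the same structures one obtains a barrier in electronic energy with zero-point energy above the reactant at its lowest located minimum at PBE0-D3(BJ)/def2-TZVP//B3LYP-D3(BJ)/def2-SVP in the gas phase that comes to 20.4 kcal/mol. Another functional yields a barrier in electronic energy with zero-point energy above the reactant at its lowest located minimum at M06-2X/6-31G(d)//B3LYP-D3(BJ)/def2-SVP in the gas phase that comes to 25.8 kcal/mol.

What is the height at the level of the convention? The chair saddle point stands at a barrier in electronic energy with zero-point energy above the reactant at its lowest located minimum at ωB97M-V/def2-TZVP//B3LYP-D3(BJ)/def2-SVP in the gas phase that comes to 30.0 kcal/mol. The blind forecast of 26.0 kcal/mol for the barrier in electronic energy with zero-point energy above the reactant at its lowest located minimum at ωB97M-V/def2-TZVP//B3LYP-D3(BJ)/def2-SVP in the gas phase was 4.0 kcal/mol too low.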